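The path begins at the reactant end, before any bond has started to change. There the two molecules stand as drawn: `C=C/[CH:4]=[N+:8](/C)[CH2-:6].N#CC[CH:9]=[CH2:3]>>C=C[C@H:4]1[N:8](C)[CH2:6][CH2:3][C@@H:9]1CC#N`. As drawn, from left to right, this step is a 1,3-dipolar cycloaddition of an azomethine ylide to an alkene.

The ylide `C=C/[CH:4]=[N+:8](/C)[CH2-:6]` is an open chain of three reacting atoms, C4, N8 and C6. C4 and N8 are joined by a double bond, and N8 is joined to C6 by a single bond. N8 carries the formal positive charge and C6 the formal negative charge. C6 is a methylene end with two hydrogens and no further substituent. C4 bears one hydrogen and a vinyl group, whose carbon-carbon double bond stands directly next to the C4-N8 double bond. N8 bears a methyl group.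

The alkene `N#CC[CH:9]=[CH2:3]` brings two reacting atoms, C9 and C3. C3 is a terminal methylene end. C9 bears one hydrogen and a cyanomethyl group, so the cyano group stands one carbon away from the reacting atom.

Two new bonds are needed to join these partners. C4-C9 forms between the substituted end of the ylide and the substituted end of the alkene. C6-C3 forms between the two methylene ends. In the same step, C4-N8 drops to a single bond and C9-C3 drops to a single bond. N8 stays attached to C4, to C6 and to its methyl group, and the formal charges on N8 and C6 are gone from the drawn product.

The product `C=C[C@@H:4]1[C@@H:9](CC#N)[CH2:3][CH2:6][N:8]1C` is a saturated five-membered ring containing one nitrogen. Going round it, the ring runs from N8 to C6, C3, C9 and C4, and back to N8. The vinyl group remains on C4, the cyanomethyl group on C9 and the methyl group on N8, and all three are drawn unchanged. C4 and C9 are now ring carbons with four different substituents each, and the product is drawn with a defined configuration at both.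

At the saddle point the reacting atoms C4, N8, C6, C3 and C9 form a ring of five atoms, and its shape is endo.

At B3LYP-D3(BJ)/def2-SVP in the gas phase: electronic energies, counted from the complex of the two partners; a bond's progress is the share made of its change in Wiberg bond order between the path's two ends. 5.2 kcal/mol is the barrier, -53.2 kcal/mol the reaction energy. The saddle point has C4-C9 at 2.55 Å (bond order 0.23) and C6-C3 at 2.27 Å (bond order 0.35). 28%: so far, on the mean, the two forming bonds have come at the saddle point; over 258 steps of the class, computed alike, the median is 27%, and the middle eight tenths run from 20% to 30%: this step lies inside that span. Of these steps the half with a reaction energy of -43.0 kcal/mol or under has its saddle points at a median of 26%, the other half at 27%: in this class the two halves do not part clearly; this step is of the more downhill half. From class to class: of the 87 classes computed alike, the third whose median reaction energies are the most downhill (-107.9 kcal/mol to -31.5 kcal/mol) has its classes' saddle points at a median of 27%, the middle third 39%, the third at the uphill end (-9.5 kcal/mol to +39.7 kcal/mol) 51%; this step's class, at -43.0 kcal/mol, is of the first third; for related steps textbooks know this direction, the more downhill the earlier the saddle point, as the Hammond postulate. For steps of this kind the more reliable ωB97M-V/def2-TZVP puts the reaction energy about 9 kcal/mol lower than B3LYP-D3(BJ)/def2-SVP does, which would make it about -62 kcal/mol for this step. At ωB97M-V/def2-TZVP the median reaction energy for this step's class would be about -52 kcal/mol in place of -43.0 kcal/mol.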